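The forecaster's first thought on seeing `C=[CH:5][NH:1][C:9](C)(C)[CH:6](C)O` was that this should be a fragmentation tied to a hydrogen shift. Reading the drawn structures myself: in the reactant H5 sits on the vinylic carbon C5, C5 is bonded to N1, N1 to C9, and C9 to the carbinol carbon C6. On the product side there are two molecules, `C=[C-:5][NH+:1]=[C:9](C)C` and `C[CH2:6]O`. So C5-H5 breaks, C9-C6 breaks, and C6-H5 forms. The reacting atoms H5, C5, N1, C9 and C6 make a ring of five atoms at the transition state. The nitrogen-containing product is drawn with a formal negative charge on C5 and a formal positive charge on N1.

Now the forecast, in short. The forecaster reasoned that the charged fragment would be costly, because it saw charge separation with no strong stabilising group and a negative charge on a vinylic carbon. It reasoned that two strong bonds would be given up and that the return would be small. The barrier was expected to sit above that cost. The forecaster thought that a bent hydrogen transfer in the small ring would add to it. It reasoned that the two methyl groups on C9 and the hydroxyl group on C6 would help somewhat, but it expected a very high barrier all the same.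

On the look of the transition state, the forecaster argued that a step this costly should have a saddle point close to the products. The bond between C9 and C6 was expected to be largely broken and therefore long. H5 was expected to be well removed from C5 and closer to C6. The forecaster pictured C6 taking on carbanion-like or radical-like character and pulling the hydrogen over. Its call for the transition state was therefore late.

The energies are electronic energies at B3LYP-D3/TZVP in the gas phase, each side as the set optimised it, each molecule on its own: the energies and the saddle point come from the RGD1 data set, which assigned the saddle point to this reaction with a trained classifier and reports no path followed from it at a DFT level. Ours are the bond orders (Wiberg, IAO basis) and the IAO charges, at B3LYP-D3(BJ)/def2-SVP on the set's geometries.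

Geometry comes next in my notes, and the hydrogen is the thing to look at. The optimised saddle point has C5-H5 at 1.35 Å at the transition state. The forecast of 1.50 Å for C5-H5 was 0.15 Å too long, which counts as a hit. For the partner bond of the same hydrogen, C6-H5 at the transition state, 1.43 Å, is longer than C5-H5, 1.35 Å. In bond-order terms the structure shows C5-H5 with a bond order of 0.51 at the transition state and C6-H5 with a bond order of 0.43. The forecast that H5 would be closer to C6 than to C5 does not hold.

Then the heavy-atom bond. The calculation finds C9-C6 at 2.60 Å. On that distance, the forecast of 2.45 Å for C9-C6 was 0.15 Å too short, which counts as a hit. Its bond order is worth writing down beside the hydrogen's: the bond order of C9-C6 at the transition state, 0.26, is smaller than that of C5-H5, 0.51. The neighbouring bond to nitrogen appears as C9-N1 with a bond order of 1.36 at the transition state.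

How far has each bond come at the saddle point? For the two bonds to hydrogen: C6-H5 has made 45% of its change in bond order, and C5-H5 has made 45% of its change in bond order. For the carbon-carbon bond, C9-C6 has made 72% of its change in bond order. C9-C6 is further along than C5-H5 at the transition state. Over the whole set, the three forming and breaking bonds have made 54% of their change in bond order on average at the transition state, and the computed bond orders give a synchronicity of 0.83 at the transition state. Regarding the position of the saddle point between the two sides, the blind forecast that the transition state would be late does not hold: this is a central transition state.

Energies to finish. The products come out with a reaction energy of 62.9 kcal/mol. For the way back there is a reverse barrier of 18.8 kcal/mol above the separate products. The forward direction has a barrier above the reactant that comes to 81.7 kcal/mol. The blind forecast of 90.0 kcal/mol for the barrier was 8.3 kcal/mol too high.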